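What does swapping the ethyl group for a methoxymethyl group on the alkyne do to the barrier of this ring closure?

Let us begin with what the drawings show. The nitrogen chain `C/[N:6]=[N+:7](\C)[N-:3]C(=O)C(F)(F)F` is the same in both reactions. N6 and N7 each carry a methyl group, N7 has the positive formal charge, and N3 has the negative formal charge and carries the trifluoroacetyl group. The two alkynes are `[CH:8]#[C:5]CC` and `[CH:8]#[C:5]COC`. In each of them C8 is the terminal carbon with its hydrogen, and C5 carries the group that varies. Here is the ethyl case with its labels: `C/[N:6]=[N+:7](\C)[N-:3]C(=O)C(F)(F)F.CC[C:5]#[CH:8]>>CC[C:5]1=[CH:8][N:6](C)[N:7](C)[N:3]1C(=O)C(F)(F)F`. Two bonds form, N6-C8 and N3-C5, and they close a ring of five atoms. N6-N7 drops to a single bond, and the triple bond C8-C5 is drawn as a double bond in the product. The change therefore sits directly on C5, an atom that gains a bond. Both groups join C5 through a methylene. The ethyl group ends there in a methyl group, while the methoxymethyl group has an oxygen between the methylene and its methyl group.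

Here is what one would expect from the structures alone. The forecaster reasoned that the trifluoroacetyl group on N3 would leave the nitrogen chain short of electrons. The alkyne should then give electron density to the chain, and a richer triple bond should make for a lower barrier. The forecaster judged the ethyl group a simple donor with no competing effect. The oxygen of the methoxymethyl group should pull density out of the triple bond through the sigma bonds. The forecaster concluded that the ethyl member would have the lower barrier. The forecaster guessed a size for the gap as well.

Energies are given in electronic energy at ωB97M-V/def2-TZVP//B3LYP-D3(BJ)/def2-SVP in the gas phase, unless something else is named, and a barrier is counted from the separated molecules. The blind forecast that the ethyl member would have the lower barrier does not hold: the barrier in electronic energy above the separated molecules at ωB97M-V/def2-TZVP//B3LYP-D3(BJ)/def2-SVP in the gas phase for the ethyl member, 12.1 kcal/mol, is higher than that for the methoxymethyl member, 10.1 kcal/mol. On the size of the gap, the blind forecast of 1.5 kcal/mol for the gap by which the ethyl member would lie below the other, both barriers taken in electronic energy above the separated molecules at ωB97M-V/def2-TZVP//B3LYP-D3(BJ)/def2-SVP in the gas phase, came out 3.5 kcal/mol too large. In the calculation, the barrier in electronic energy above the separated molecules at ωB97M-V/def2-TZVP//B3LYP-D3(BJ)/def2-SVP in the gas phase of the ethyl member lies 2.0 kcal/mol above that of the methoxymethyl member.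

Now let us take the two transition states in turn, starting where the change was made. In each of them the reacting atoms form a ring of five atoms. The charges are IAO charges and the bond orders are of Wiberg's kind, in the IAO basis, at B3LYP-D3(BJ)/def2-SVP. At C5, the carbon that bears the varied group, the charge on C5 at the transition state of the ethyl member, 0.01 e, is more positive than that at the transition state of the methoxymethyl member, -0.02 e. Moving on to the two forming bonds and the other reacting atoms, the two members are about the same in the mean share of their change in bond order that the two forming bonds have made, the charge on N6, the charge on N3, the charge on C8 and the synchronicity, all at the transition state. Along the path, the transition state is early in both members.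

Next, look at where each step ends. The ring products are `CCC1=CN(C)N(C)N1C(=O)C(F)(F)F` for ethyl and `COCC1=CN(C)N(C)N1C(=O)C(F)(F)F` for methoxymethyl. For these two products, the reaction energy in electronic energy between the separate, relaxed molecules of the two sides at ωB97M-V/def2-TZVP//B3LYP-D3(BJ)/def2-SVP in the gas phase for the methoxymethyl member, -63.3 kcal/mol, and that for the ethyl member, -62.7 kcal/mol, are about the same.

A second pair of barriers closes the answer: the barrier in electronic energy above the separated molecules at B3LYP-D3(BJ)/def2-SVP in the gas phase for the methoxymethyl member, 3.5 kcal/mol, is lower than that for the ethyl member, 5.4 kcal/mol.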